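Which bonds change in `O=[N+]([O-])[C:2]1=[C:10](C(F)(F)F)[O:7][C:4](=[O:6])[C:8]1=[O:9]>>[O+:6]#[C-:4].O=[N+]([O-])[C:2]([C:10](C(F)(F)F)=[O:7])=[C:8]=[O:9]`, and how do the two sides of this step relate?

The bonds to be broken are O7-C4 and C4-C8, and no bond forms between atoms that were apart. The step drawn here, read from left to right, is a loss of carbon monoxide from a furan-2,3-dione to an alpha-oxoketene. The reactant, `[O:6]=[C:4]1[O:7][C:10](C(F)(F)F)=[C:2]([N+](=O)[O-])[C:8]1=[O:9]`, is a five-membered ring with one oxygen among its ring atoms. That ring runs from O7 through C4, C8, C2 and C10 back to O7. C4 and C8 are neighbouring carbonyl carbons, with O6 on C4 and O9 on C8. The nitro group stands on C2 and the trifluoromethyl group on C10, and these two carbons share the ring's carbon-carbon double bond. The product side holds two molecules. One is carbon monoxide, `[C-:4]#[O+:6]`, made of C4 and O6 alone, with the formal negative charge on C4 and the formal positive charge on O6. C4-O6, a double bond in the reactant, is drawn triple here. The other is the open-chain `[O:9]=[C:8]=[C:2]([C:10](=[O:7])C(F)(F)F)[N+](=O)[O-]`, which holds every remaining atom of the reactant. In it, O7-C10 rises to a double bond, and C10 becomes a ketone carbon bearing the trifluoromethyl group. C2-C10 drops to a single bond. C8-C2 rises to a double bond, and C8 becomes the central carbon of the ketene unit, between C2 and O9.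

A single level serves throughout, B3LYP-D3(BJ)/def2-SVP in the gas phase, for geometries and harmonic frequencies too; a reaction energy here is the product side's energy less the reactant side's, taken between the separate, relaxed molecules of the two sides; throughout this class one molecule becomes two; each species counts as an ideal gas at 1 atm, 298.15 K. For this step the calculation gives a reaction energy of 14.0 kcal/mol in electronic energy and of -1.0 kcal/mol in free energy: its correction is -15.0 kcal/mol. The entropy term alone comes to -12.6 kcal/mol: two molecules move and turn freely where one did, and what was vibration is now free motion; zero-point energy and thermal enthalpy make up the other -2.4 kcal/mol of the correction. Leaving the class aside and counting all 8,144 computed steps in which one molecule becomes two, none larger than 24 non-hydrogen atoms, the median correction is -15.1 kcal/mol, four in five from -17.1 kcal/mol to -13.3 kcal/mol; where no class is known, take 15.1 kcal/mol off the electronic reaction energy and keep a margin of 2.0 kcal/mol. That margin comes from the steps counted, most of which lose a small molecule, and does not hold for every class: many steps that split a molecule take off about 18 kcal/mol. Among 350 counted steps of this class the median correction is -15.7 kcal/mol; -16.2 kcal/mol to -14.9 kcal/mol holds four in five; this step's own correction lies inside that range. To estimate the reaction energy in free energy of a further step of this class, take 15.7 kcal/mol off its electronic reaction energy and allow 0.8 kcal/mol (how far that range reaches from its median); such a margin covers the correction alone and says nothing of how accurate either reaction energy is. Here the rule by the count of molecules yields -1.1 kcal/mol and the calculation -1.0 kcal/mol: a gap of 0.1 kcal/mol, inside that rule's margin of 2.0 kcal/mol. By the class's rule the estimate is 14.0 kcal/mol less 15.7 kcal/mol, or -1.7 kcal/mol: a gap of 0.7 kcal/mol to the computed -1.0 kcal/mol, inside that rule's margin of 0.8 kcal/mol; the nearer estimate is the coarser one. B3LYP-D3(BJ)/def2-SVP puts this step's electronic reaction energy too high: on the same geometries ωB97M-V/def2-TZVP gives +6.5 kcal/mol.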